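The indole, its chlorobenzyl group, the ketone and the isoxazole ring all keep their connections on both sides of this step, and that is the place to begin with your question about what the turn costs. Here is the molecule: `Clc1ccc(Cn2cc([C:4](=[O:1])[C:5]([NH:8][c:7]3[cH:6]cno3)=[O:2])c3ccccc23)cc1`. The moving part is C5-N8, which joins the carbonyl carbon bearing O2 to the nitrogen bearing H8 and the isoxazole carbon C7. The step is a turn around the carbon-nitrogen bond in an N-aryl amide. The ketone C4-O1 stands on the other side of C5, and the pair of carbonyls links the indole to the amide nitrogen. The side of O2 is held by C7 before the turn and by H8 after the turn. Behind both geometries and energies stands a neural network potential, OrbMol v2.

Working from the drawing and the motion alone, the forecaster reasoned that N8 shared its lone pair with the carbonyl at C5, and that turning the bond would break this sharing near a perpendicular geometry, with N8 somewhat pyramidal. It judged the start comfortable, with H8 leaning toward the ketone oxygen O1 and the ring hydrogen on C6 touching O2. It thought the end would lose both contacts, gain crowding and suffer a worse dipole alignment, leaving it clearly uphill, with some relief from twisting of the dicarbonyl unit. It weighed two opposing pulls on the barrier: the electron-poor isoxazole competing for the lone pair would lower it, while the adjacent ketone making C5 electron-hungry would raise it. It added a little for the lost hydrogen contact and settled somewhat below a simple alkyl amide. It also pictured C5-N8 stretching to about a single-bond value at the saddle.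

Now the calculation can answer you. Counting starts at the starting form, in gas-phase electronic energy. The turn costs a barrier of 19.3 kcal/mol. The barrier belongs to one initial conformer. On the barrier the forecaster named 16.0 kcal/mol, which is 3.3 kcal/mol too low. Next, compare the two minima. The second minimum sits 3.7 kcal/mol above the first. Starting from the second minimum, the path meets a return barrier of 15.6 kcal/mol. On end minus start the forecaster named 5.5 kcal/mol, which is 1.8 kcal/mol too high. All of these energies share one origin. The potential approximates ωB97M-V with def2-TZVPD. Now walk along the path, beginning with the bond itself. Before the turn C5-N8 is 1.36 Å, at the saddle point 1.44 Å, after the turn 1.37 Å. On the axis at the saddle point the forecaster offered 1.43 Å, which is 0.01 Å too short. Then follow the atoms around it. The dihedral angle O2-C5-N8-H8 passes from about -175° before the turn to 72° in the transition structure and to about 0° after the turn. At the transition state the torsion O2-C5-N8-C7 comes to -63°; it is about 0° before the turn and about -165° after the turn. At the saddle point both groups on N8 lean toward O2, one on each face of the carbonyl plane. Watch the contact across the dicarbonyl unit. At the saddle point the distance H8···O1 measures 3.5 Å; it is 2.1 Å before the turn and 3.9 Å after the turn. Now leave C5-N8 for the rest of the chain. The group joined through N8-C7 turns as well. The twist about N8-C7 (zero when flat) is about 50° before the turn, about 35° at the saddle and about 25° after the turn. C5-C4 turns as well on the way. The departure from flat about C5-C4 passes from about 5° before the turn to about 35° at the saddle and to about 55° after the turn. Last, count the angles around the amide nitrogen. Before the turn the sum of the three bond angles at N8 is 360°, at the transition state about 345°, after the turn 358°. Just one of the two ways over the top was followed.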